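Which bonds form or break? The first reaction is `C/[C:10](O)=[N:3]\[CH:4]=[CH:2]\C>>C[C:10]1(O)[N:3]=[CH:4][CH:2]1C`. In the drawing one bond forms and none breaks. C10-C2 forms, a bond between the two carbon atoms that stand at the ends of a chain of four atoms.

The second reaction is `N[CH:11](N)[NH:7][N:12]=[CH2:13]>>N[C-:11](N)/[NH+:7]=[N:12]\[CH3:13]`. Here one bond forms and one breaks. C13-H11 forms and C11-H11 breaks, and both bonds end at the same hydrogen atom, H11.

The starting molecule of the first reaction, `C/[C:10](O)=[N:3]\[CH:4]=[CH:2]\C`, is an open chain. C2 bears a methyl group and one hydrogen, C4 bears one hydrogen, N3 bears none, and C10 bears a methyl group and a hydroxyl group. Two double bonds are drawn in it, one from C2 to C4 between carbon atoms and one from N3 to C10 between nitrogen and carbon. The link from C4 to N3 between them is drawn single.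

The other three changes in this chain are changes of bond order. C4-C2 drops to a single bond. C4-N3 rises to a double bond. C10-N3 drops to a single bond. Two double bonds at the sides of the chain give way to one double bond in its middle and one new single bond across its ends.

At the end stands `C[C:10]1(O)[N:3]=[CH:4][CH:2]1C`. It holds a ring of four atoms, three carbon and one nitrogen, which the chain did not have. C10 now has four single bonds: to its methyl group, to its hydroxyl group, to N3 and to C2. The two methyl groups and the hydroxyl group come through unchanged, and every hydrogen atom stays on the atom that bore it at the start. No formal charge is drawn on either side.

The starting molecule of the second reaction, `N[CH:11](N)[NH:7][N:12]=[CH2:13]`, is an open chain too. At one end stands a methylene group, C13, joined by a double bond to N12. N12 is joined by a single bond to N7, which bears one hydrogen. N7 is joined to C11, and C11 bears two amino groups and the hydrogen H11.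

H11 leaves C11 and arrives at C13, the carbon atom at the other end of the chain, with N7 and N12 standing in the chain between the two. C13-N12 drops to a single bond. In the product the double bond is drawn between the nitrogen atoms N7 and N12.

The product, `N[C-:11](N)/[NH+:7]=[N:12]\[CH3:13]`, is still an open chain. C13 has become a methyl group. C11 keeps its two amino groups, has three neighbours and carries a formal negative charge. N7 keeps its hydrogen and carries a formal positive charge. Neither charge was there at the start.

The two reactions are alike in several things that the drawings show. In each, the atoms whose bonds change include a run of four chain atoms with carbon at both ends. In each, a double bond between carbon and nitrogen at one end of that run is drawn single afterwards, and a double bond appears one place along the chain. In each, the new bond ends at a carbon atom at one end of the run.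

They differ in much else. The first reaction joins the two end carbon atoms to each other and closes a ring; the second leaves the chain open and carries a hydrogen atom from one end carbon to the other. The first molecule holds one nitrogen atom, one oxygen atom and two methyl groups; the second holds four nitrogen atoms, no oxygen, and no methyl group until the product. The first reaction ends with no formal charge, the second with two.

Bonds to hydrogen can be counted off the drawings. The chain of the first reaction has nine: three in each methyl group, one on C2, one on C4 and one in the hydroxyl group. The chain of the second reaction has eight: two on C13, one on N7, two in each amino group, and the bond C11-H11 that breaks.

Reading the changing bonds off both drawings, one or more of the bonds that form or break in the second reaction end at a hydrogen atom, in the first reaction none does; both start from one molecule and end as one.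

The level is ωB97M-V/def2-TZVP on geometries from B3LYP-D3(BJ)/def2-SVP in the gas phase throughout; each barrier is counted from the minimum at the reactant end of the path. Temperature 298.15 K; zero-point and thermal terms from a frequency calculation at B3LYP-D3(BJ)/def2-SVP.

The barrier of the first reaction, kind by kind, in kcal/mol: 40.4 (electronic energy), 39.3 (with zero-point energy), 38.9 (enthalpy), 39.9 (free energy, harmonic, 1 atm), 39.9 (free energy, low modes after Grimme, 1 M). The barrier of the second reaction, kind by kind, in kcal/mol: 43.6 (electronic energy), 40.7 (with zero-point energy), 40.1 (enthalpy), 41.5 (free energy, harmonic, 1 atm), 41.5 (free energy, low modes after Grimme, 1 M).

From 1 atm to 1 M neither free-energy barrier moves: in each reaction one species becomes one saddle point. Apart from the standard state, the last step moves the first reaction's barrier by about 0.0 and the second's by about -0.1 kcal/mol: the low modes' treatment after Grimme.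

Set the ring closure beside the hydrogen shift as computed: the second reaction's barrier is the higher in both: by 3.2 kcal/mol in electronic energy and by 1.6 kcal/mol in free energy (low modes after Grimme, 1 M), a gap narrower by 1.6 kcal/mol.

For the closure of the four-atom ring from the open chain, the first reaction's zero-point step, -1.1 kcal/mol, lies between the first and the last tenth of the 2,894 reactions from one molecule with no hydrogen among the atoms whose bonds form or break, whose changing bonds close a ring of four: median -1.9, first and last tenth -3.3 and -0.8 kcal/mol. With H11 passing from C11 to C13, the second reaction's zero-point step, -2.9 kcal/mol, lies between the first and the last tenth of the 830 reactions from one molecule, where a hydrogen goes from carbon to carbon: median -3.7, first and last tenth -5.2 and -2.7 kcal/mol.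

Ring closure and hydrogen shift side by side once again: zero-point energy shifts the second reaction's barrier by -2.9 and the first reaction's by -1.1 kcal/mol; 1.8 kcal/mol lies between the two steps, and the lower one is the second reaction's. Next to the nine and the eight bonds to hydrogen counted off the drawings, above 2,500 cm-1 the first reaction has nine modes in the reactant and nine at the saddle point, the second eight and seven; in both the first count equals the number of bonds to hydrogen atoms; C11-H11, the one bond to hydrogen that breaks in the second reaction, stands beside one such mode that is missing at its saddle point; the first reaction has no bond to hydrogen that breaks and keeps every such mode. Beside the bond C11-H11 that breaks, of the two zero-point steps the modes above 2,500 cm-1 give 0.0 in the first reaction and -4.5 kcal/mol in the second, 4.5 kcal/mol apart, the lower in the second reaction; all other modes together give -1.1 in the first and +1.6 kcal/mol in the second. In the pair of ring closure and hydrogen shift, as in 79 of 100 pairs of this kind, the reaction with a hydrogen among the atoms whose bonds form or break has the lower zero-point step. The modes above 2,500 cm-1 are the stretches of the bonds to hydrogen; in the second reaction the one such bond that breaks has no stretch of that kind at the saddle point: it has become the motion over the barrier, which carries no zero-point energy: so the second reaction's barrier with zero-point energy falls.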